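What becomes of this sulfur ring when it opens, and what margin do I keep on a further step like it?

Begin with what sits at the reacting atoms in `C[C:6]1(C)[S:5][CH:9]=[CH:8][CH:1]=[C:2]1c1ccc(C#N)cc1>>C[C:6](C)=[C:2](c1ccc(C#N)cc1)/[CH:1]=[CH:8]\[CH:9]=[S:5]`: C6 carries two methyl groups beside its ring partners S5 and C2, and its neighbour C2 carries a phenyl ring with a cyano group at the para position. S5 has two ring neighbours, C6 and C9, and bears no other group. C9, C8 and C1 each hold one hydrogen.

The step drawn here, read from left to right, is a six-electron ring opening of a 2H-thiopyran, in which the bond from sulfur to the saturated ring carbon breaks, to an open-chain thiocarbonyl compound with a cis middle double bond.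

On the left stands a six-membered ring of S5, C9, C8, C1, C2 and C6, with double bonds drawn at C8-C9 and C2-C1. On the right stands an open chain that runs from S5 through C9, C8, C1 and C2 to C6. The product holds no bond between atoms that were unbonded in the reactant.

S5-C6 breaks. S5-C9 rises to a double bond, and S5 is now the terminal atom of the chain, with C9 as its one partner. C6-C2 rises to a double bond, and C6, with its two methyl groups and no hydrogen, forms one end of the chain. C1-C8 rises to a double bond. C2-C1 drops to a single bond, and C8-C9 drops to a single bond. Read along the chain from C6, the drawn bonds alternate double, single, double, single, double. C2 now joins C6, C1 and the cyano-bearing phenyl ring.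

Electronic energies in the gas phase are used throughout; each reaction energy is taken between the reactant and the product, each at its lowest located minimum; one set of geometries, optimised at B3LYP-D3(BJ)/def2-SVP, serves both levels.

This step's reaction energy is 16.1 kcal/mol at B3LYP-D3(BJ)/def2-SVP and 19.4 kcal/mol at ωB97M-V/def2-TZVP; the shift is +3.3 kcal/mol.

Over 290 counted steps of this class, the shift has a median of +5.6 kcal/mol, eight of ten from +3.8 kcal/mol to +7.0 kcal/mol; among those counted, this step lies under that span.

For a further step of this class, the class's rule gives that step's reaction energy at ωB97M-V/def2-TZVP as the one at B3LYP-D3(BJ)/def2-SVP plus 5.6 kcal/mol, give or take 1.8 kcal/mol, that span's farthest reach from its median; it is the shift's spread that the margin measures: how near either level comes to the true value is another matter.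

Worked on this step, 16.1 kcal/mol plus 5.6 kcal/mol makes 21.7 kcal/mol; at ωB97M-V/def2-TZVP the calculation gives 19.4 kcal/mol, a gap of 2.3 kcal/mol, outside the margin.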